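Look at what sits on the reacting atoms of `[N-:9]=[N+:1]=[O:8].C[Si](C)(C)[C:6](C)=[CH2:2]>>C[Si](C)(C)[C@@:6]1(C)[N:9]=[N:1][O:8][CH2:2]1`. As drawn, from left to right, this step is a 1,3-dipolar cycloaddition of nitrous oxide to an alkene. What does the alkene carry? C6 bears a trimethylsilyl group and a methyl group, while C2 is a methylene end with its two hydrogens, joined to C6 by the double bond. And nitrous oxide? You see a chain of three atoms: the terminal nitrogen N9 with the formal negative charge, the central nitrogen N1 with the formal positive charge, and the terminal oxygen O8, with double bonds along the chain as drawn. Which bonds must change? Two bonds form: O8-C2 joins the oxygen end to the methylene carbon, and N9-C6 joins the nitrogen end to the carbon with the trimethylsilyl group. In the same step, O8-N1 drops to a single bond, and so does C2-C6. What is new in the product? You now have a ring of five atoms with no formal charges. C6 bears N9, C2, the methyl group and the trimethylsilyl group, and O8 bears C2 and N1. The geometries come from B3LYP-D3(BJ)/def2-SVP; the barriers, electronic energies in the gas phase, count from the separated molecules. The barrier of this step: 30.2 kcal/mol at M06-2X/def2-TZVP; 27.3 kcal/mol at ωB97M-V/def2-TZVP; the move, -2.9 kcal/mol. In its class, 284 steps computed alike, the same change comes to -2.9 kcal/mol in the median and to between -3.3 kcal/mol and -2.6 kcal/mol in eight of ten: this step lies inside that span. For a next step computed alike, put the ωB97M-V/def2-TZVP barrier at the M06-2X/def2-TZVP barrier plus the class's median, allowance 0.4 kcal/mol: of the steps counted, eight of ten or more bear that out. On this step itself the barrier at M06-2X/def2-TZVP lies 2.9 kcal/mol from the one at ωB97M-V/def2-TZVP; the median added brings it to 27.3 kcal/mol, 0.0 kcal/mol away: within the allowance. The 284 steps counted include this step.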